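Question: for the ring-forming addition `CC(=O)[N-:4][N+:1](C)=[CH2:8].C/[CH:9]=[CH:7]/C=O>>CC(=O)[N:4]1[N:1](C)[CH2:8][C@@H:7](C=O)[C@@H:9]1C`, how high is the barrier, and how does the number depend on the level at which the energy is evaluated?

Start with the groups around the reacting atoms. In `CC(=O)[N-:4][N+:1](C)=[CH2:8]` the atom N4 carries a formal negative charge and is bonded to an acetyl group. Its neighbour N1 carries a formal positive charge and a methyl group, and it is drawn with a double bond to the methylene end C8. In `C/[CH:9]=[CH:7]/C=O` the double bond lies between C9 and C7. C9 bears a methyl group and C7 bears the aldehyde group.

The product `CC(=O)[N:4]1[N:1](C)[CH2:8][C@@H:7](C=O)[C@@H:9]1C` tells which bonds must change. C8-C7 forms and N4-C9 forms, so a five-membered ring of N4, N1, C8, C7 and C9 closes. C8-N1 drops to a single bond, and C7-C9 drops to a single bond. The formal charges on N4 and N1 are gone in the product. The aldehyde group and the methyl group end up on neighbouring ring carbons. The transition state located for this step has the exo shape, with the aldehyde carbonyl group s-trans to the reacting C7-C9 double bond.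

The geometries of the saddle point and of the minima on both sides come from B3LYP-D3(BJ)/def2-SVP in the gas phase, and every other level is a single point on them. Two questions are open. How high is the barrier at the geometry's own level? What does each of the other three levels make of it?

A convention is needed before any energy: unless something else is named, an energy here is an electronic energy at B3LYP-D3(BJ)/def2-SVP in the gas phase, and a barrier is counted from the separated molecules. The optimisation yields a 4.4 kcal/mol barrier in electronic energy above the separated molecules at B3LYP-D3(BJ)/def2-SVP in the gas phase. For the step as a whole it gives a reaction energy in electronic energy between the separate, relaxed molecules of the two sides at B3LYP-D3(BJ)/def2-SVP in the gas phase that comes to -42.8 kcal/mol.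

Take next the level that keeps the basis set of the geometry. Here the single points give a 3.3 kcal/mol barrier in electronic energy above the separated molecules at PBE0-D3(BJ)/def2-SVP//B3LYP-D3(BJ)/def2-SVP in the gas phase. As for the shift, set against B3LYP-D3(BJ)/def2-SVP, PBE0-D3(BJ)/def2-SVP//B3LYP-D3(BJ)/def2-SVP lowers the barrier, counted from the separated molecules, by 1.1 kcal/mol, both in electronic energy in the gas phase. The ring closure comes with a reaction energy in electronic energy between the separate, relaxed molecules of the two sides at PBE0-D3(BJ)/def2-SVP//B3LYP-D3(BJ)/def2-SVP in the gas phase that comes to -51.9 kcal/mol.

Now come the two levels with the other basis set. The calculation finds a 10.0 kcal/mol barrier in electronic energy above the separated molecules at M06-2X/def2-TZVP//B3LYP-D3(BJ)/def2-SVP in the gas phase. In terms of the shift, set against B3LYP-D3(BJ)/def2-SVP, M06-2X/def2-TZVP//B3LYP-D3(BJ)/def2-SVP raises the barrier, counted from the separated molecules, by 5.5 kcal/mol, both in electronic energy in the gas phase. Beside it stands a reaction energy in electronic energy between the separate, relaxed molecules of the two sides at M06-2X/def2-TZVP//B3LYP-D3(BJ)/def2-SVP in the gas phase that comes to -43.1 kcal/mol.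

What remains is the fourth level. Its single points lead to a 9.5 kcal/mol barrier in electronic energy above the separated molecules at ωB97M-V/def2-TZVP//B3LYP-D3(BJ)/def2-SVP in the gas phase, and to a reaction energy in electronic energy between the separate, relaxed molecules of the two sides at ωB97M-V/def2-TZVP//B3LYP-D3(BJ)/def2-SVP in the gas phase that comes to -45.9 kcal/mol. For the barrier, set against B3LYP-D3(BJ)/def2-SVP, ωB97M-V/def2-TZVP//B3LYP-D3(BJ)/def2-SVP raises the barrier, counted from the separated molecules, by 5.1 kcal/mol, both in electronic energy in the gas phase.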